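What did the forecaster have? The structures, the bonds that change, the level and the medium. What did it lack? Every number of the calculation. I put myself in that seat and begin with the drawing.

I write the step down: `C(Oc1cc(c(cc1)OCCOc1cc2c(O[C@](C(C)(C)C)([C:7]([O-:9])=O)C2)cc1)Cl)(F)(F)F.C[CH2:2][Br:6]>>c12c(ccc(OCCOc3c(Cl)cc(cc3)OC(F)(F)F)c2)O[C@@](C1)([C:7](=O)[O:9][CH2:2]C)C(C)(C)C.[Br-:6]`.

The change drawn is an SN2 attack on an alkyl halide by a carboxylate.

Now I read the atoms. The substrate carries one negative charge, on its carboxylate group. C7 is the carboxylate carbon and O9 is one of its two oxygens. Bromoethane is neutral. C2 is its methylene carbon, and Br6 sits on C2. O9-C2 forms and C2-Br6 breaks. Bromide leaves, and an ethyl ester remains. The substrate also has a five-membered ring with a tert-butyl group on its quaternary carbon, and that carbon bears C7. A long aryl ether arm hangs on the benzene ring. I set the arm aside. Those are the atoms I watch.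

Next comes the forecaster's reasoning. The forecaster reasoned that charge spread over two oxygens would make this nucleophile softer and less reactive. It thought the methyl group on C2 would add something to the barrier. The forecaster expected only a slight penalty from the tert-butyl group because O9 could reach C2 from its outward position. The forecaster inferred a single figure for the barrier from these weights. For the geometry, the forecaster pictured C2-Br6 as stretched at the transition state. It expected O9-C2 to be long there against a normal ester single bond.

That is the forecast. I turn to the calculation.

Both energies and geometries were obtained with OrbMol v2, which is a neural network potential.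

Numbers mean gas-phase electronic energy, counted from the partners' complex, if nothing else is said.

I begin with the height. For this step the calculation shows a barrier of 17.9 kcal/mol. The path started from a single initial conformer.

The blind guess of 18.0 kcal/mol for the barrier lies 0.1 kcal/mol over the calculated value.

Now I need a yardstick for the bonds. GFN2-xTB gave the Wiberg bond orders and the charges.

I take the forming bond now. In the optimised structure I read O9-C2 at 2.04 Å in the transition state.

The guess of 2.08 Å for O9-C2 is 0.04 Å longer than the calculated value.

The same structure has O9-C2 with a bond order of 0.30. The ester product has O9-C2 of length 1.44 Å at the product end.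

I look at the carboxylate side of O9 too. The saddle point gives C7-O9 with a bond order of 1.40 at the transition state. Then the angle at C2, which comes to O9-C2-Br6 at 166° at the transition state.

One bond remains, the one that breaks. The reactant side has a C2-Br6 length of 1.98 Å at the path's reactant end. On the saddle point I note C2-Br6 with a bond order of 0.52 in the transition structure, with C2-Br6 of length 2.48 Å at the saddle point.

The guess of 2.37 Å for C2-Br6 is 0.11 Å shorter than the calculated value. The potential was built to copy ωB97M-V/def2-TZVPD.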